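`C/[CH:3]=[CH:2]/[CH:5]=[CH:8]/CO.N#C[C:9]#[CH:6]>>C[C@@H:3]1[CH:2]=[CH:5][C@H:8](CO)[C:9](C#N)=[CH:6]1`

`CO/[CH:8]=[CH:5]/[CH:2]=[CH:3]/C.N#C[C:9]#[CH:6]>>CO[C@@H:8]1[CH:5]=[CH:2][C@H:3](C)[CH:6]=[C:9]1C#N`

The pair shown is made of two reactions of a single class: from left to right as drawn, a Diels-Alder reaction with an alkyne as the dienophile each time.

Same in both reactions: the alkyne on the left-hand side, with C6 as its terminal carbon and C9 carrying the cyano group, and a diene chain C3, C2, C5, C8 with a methyl group on C3. The right-hand side of each is one molecule, a six-membered carbon ring made of C3, C2, C5, C8, C9 and C6. The bond changes are shared by the two reactions. Two bonds form, C3-C6 and C8-C9, and these are the ones the left-hand side lacks. No bond is gone outright. C3-C2 and C5-C8 each drop to a single bond, C2-C5 rises to a double bond, and C6-C9, triple on the left, is double on the right. The one changed group is the substituent on C8. In the hydroxymethyl member it is joined to C8 through its methylene carbon, with the oxygen one atom further off. In the methoxy member it is joined to C8 through its oxygen, with the methyl carbon one atom further off. On the left-hand side C8 is a doubly bonded chain end; on the right-hand side it is a ring carbon bonded to C5 and C9, and the group sits on it, next to C9 and its cyano group.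

Lower means more negative or less positive, and a lower member is named only where the two differ by more than 1.0 kcal/mol; either member's reaction energy is a difference between the separate, relaxed molecules of the two sides: right-hand side less left-hand side; in the solvent model no structure is relaxed again: reactants and products stand as optimised in the gas phase; the reaction energies compared are electronic ones, from the single level B3LYP-D3(BJ)/def2-SVP.

In the gas phase, -66.0 kcal/mol is computed as the reaction energy of the hydroxymethyl member, -59.2 kcal/mol as that of the methoxy member; the two differ by 6.8 kcal/mol, with the hydroxymethyl member the lower.

The hydroxymethyl member has a reaction energy of -65.6 kcal/mol in a conductor-like polarizable continuum model of toluene, the methoxy member one of -59.2 kcal/mol; the hydroxymethyl member's reaction energy is the lower of the two, by 6.4 kcal/mol.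

The difference, the methoxy member's reaction energy less the hydroxymethyl member's, is what a formal exchange would cost or give: the methoxy member's reaction forwards together with the hydroxymethyl member's backwards.

As the medium changes, the hydroxymethyl member's reaction energy shifts by +0.4 kcal/mol, the methoxy member's by 0.0 kcal/mol: the difference goes from +6.8 kcal/mol to +6.4 kcal/mol, a change of 0.4 kcal/mol.

Within the class (67 counted pairs from 89 reactions), the median shift of a reaction energy is 0.6 kcal/mol in size, the median change of a difference 0.2 kcal/mol; eight in ten differences change by 0.5 kcal/mol or less; a lower member can be named in the gas phase in 53 pairs: in the conductor-like model of toluene the same member is lower in 48, the other in none, and the call is too close in 5; that count includes this pair.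

If a further pair from the class is to be judged, no correction is applied: the difference in the gas phase is taken over in the conductor-like model of toluene, and eight times out of ten that misses by 0.5 kcal/mol or less; the lower member stays the lower in 48 of 53 pairs that can be ranked; one reaction energy alone shifts by 0.6 kcal/mol in the median, at least double the 0.2 kcal/mol of a difference; what is measured is the change of medium, not the error of the continuum model.

This pair: a change of 0.4 kcal/mol in the difference, within the 0.5 kcal/mol that covers eight pairs in ten; and the hydroxymethyl member keeps the lower reaction energy from the gas phase to the conductor-like model of toluene.

How often such an estimate holds was counted on some computed cases of the class; for further cases it may hold less often.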